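Which bonds change in the step `CC[C:3]1=[CH:7][S:1][C:5](C)(C)[CH:6]=[CH:9]1>>CC/[C:3]([CH:7]=[S:1])=[CH:9]/[CH:6]=[C:5](C)C`, and what does the calculation give for it?

S1-C5 breaks, while S1-C7, C9-C3 and C5-C6 each rise to a double bond. The step drawn here, read from left to right, is a six-electron ring opening of a 2H-thiopyran, in which the bond from sulfur to the saturated ring carbon breaks, to an open-chain thiocarbonyl compound with a cis middle double bond.

The reactant is a six-membered ring of one sulfur atom and five carbon atoms, with two carbon-carbon double bonds in it. Going round the ring, S1 is joined to C7, C7 is double-bonded to C3, C3 is joined to C9, C9 is double-bonded to C6, C6 is joined to C5, and C5 is joined to S1. C3 carries an ethyl group, C5 carries two methyl groups, and C7, C6 and C9 carry one hydrogen each. The product is an open chain, and S1 and C5 stand at its two ends. C3-C7 drops to a single bond, and C6-C9 drops to a single bond. The sulfur end of the product is a thiocarbonyl group on C7, and C7 is joined through a single bond to C3. The other end is a carbon-carbon double bond to C5, linked through C6 and C9 to a second carbon-carbon double bond at C3.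

Both levels are run on one set of geometries, from B3LYP-D3(BJ)/def2-SVP; each reaction energy is taken between the reactant and the product, each at its lowest located minimum; the energies are electronic, in the gas phase. At B3LYP/def2-SVP this step's reaction energy is 6.8 kcal/mol; at B3LYP-D3(BJ)/def2-SVP it is 10.5 kcal/mol: a shift of +3.7 kcal/mol. For this class (290 counted steps), the median shift is +2.7 kcal/mol and eight of ten fall between +1.4 kcal/mol and +4.0 kcal/mol; this step is among those counted and lies inside that span. For a further step of this class, its reaction energy at B3LYP/def2-SVP plus 2.7 kcal/mol stands for the one at B3LYP-D3(BJ)/def2-SVP; 1.3 kcal/mol is the margin (how far that span reaches from its median); what the margin covers is the shift's spread among the counted steps, not the error of either level. This step by the rule: 6.8 kcal/mol plus 2.7 kcal/mol comes to 9.5 kcal/mol; the calculation at B3LYP-D3(BJ)/def2-SVP has 10.5 kcal/mol; the difference, 1.0 kcal/mol, is inside the margin. B3LYP-D3(BJ)/def2-SVP puts this step's reaction energy too low: on the same geometries ωB97M-V/def2-TZVP gives +17.5 kcal/mol.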